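Notes to self on one saddle point, so I can find the numbers again. Bonds to track in `CC[c:8]1nc[cH:5][n:3][n:4]1.c1coc(C[C:9]#[CH:2])n1>>CC[c:8]1nc[cH:5][cH:2][c:9]1Cc1ncco1.[N:3]#[N:4]`: C8-C9 and C5-C2 form, C8-N4 and N3-C5 break. N3 and N4 stay bonded to each other and leave as dinitrogen. What remains is a six-membered ring with one nitrogen, closed through C8, C9, C2 and C5. The ethyl group stays on C8 and the methylene link to the five-membered ring stays on C9, so the two substituents end up on neighbouring ring atoms.

As drawn, from left to right, this step is a Diels-Alder reaction of a triazine or pyridazine with an alkyne in which dinitrogen leaves in the same kinetic step. From the saddle point the path followed at this level leads down to the aromatic ring and dinitrogen and passes the bicyclic adduct's geometry without stopping at a minimum.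

The saddle point and the minima on both sides were optimised at B3LYP-D3(BJ)/def2-SVP; every other level here is a single point on those structures. How high is the barrier at that level? How far does it differ at PBE0-D3(BJ)/def2-SVP, and how far at ωB97X-D/def2-TZVP? And what is the reaction energy at all three?

Unless something else is named, an energy here is an electronic energy at B3LYP-D3(BJ)/def2-SVP in the gas phase and a barrier is counted from the separated molecules. Shifts come first, absolute values after. Keeping the basis set and changing the functional alone, with B3LYP-D3(BJ)/def2-SVP as the reference, PBE0-D3(BJ)/def2-SVP//B3LYP-D3(BJ)/def2-SVP gives a barrier, counted from the separated molecules, that is 2.6 kcal/mol lower, in electronic energy in the gas phase. Then comes the level that changes functional and basis set at once: with B3LYP-D3(BJ)/def2-SVP as the reference, ωB97X-D/def2-TZVP//B3LYP-D3(BJ)/def2-SVP gives a barrier, counted from the separated molecules, that is 7.3 kcal/mol higher, in electronic energy in the gas phase.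

As for the height of the saddle point itself, in the calculation, keeping the structures of the saddle point and of the minima on both sides as B3LYP-D3(BJ)/def2-SVP gave them, the barrier in electronic energy above the separated molecules in the gas phase is 19.5 kcal/mol at B3LYP-D3(BJ)/def2-SVP, 16.9 kcal/mol at PBE0-D3(BJ)/def2-SVP and 26.8 kcal/mol at ωB97X-D/def2-TZVP.

What does the whole step release between its two sides? The reference level has a -99.5 kcal/mol reaction energy in electronic energy between the separate, relaxed molecules of the two sides at B3LYP-D3(BJ)/def2-SVP in the gas phase. The second level has a -101.0 kcal/mol reaction energy in electronic energy between the separate, relaxed molecules of the two sides at PBE0-D3(BJ)/def2-SVP//B3LYP-D3(BJ)/def2-SVP in the gas phase, and the third has a -99.7 kcal/mol reaction energy in electronic energy between the separate, relaxed molecules of the two sides at ωB97X-D/def2-TZVP//B3LYP-D3(BJ)/def2-SVP in the gas phase.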